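Two molecules, four paths. The diene `F/[CH:2]=[CH:7]/[CH:3]=[CH2:4]` has fluorine on C2 and a methylene end at C4; the aldehyde `Fc1cc(F)cc(C[CH:1]=[O:9])c1` brings the carbonyl atoms C1 and O9, with a difluorobenzyl group on C1. Every path starts from this pair. What has to be known at the outset is which atoms of one molecule meet which atoms of the other.

The endo meta path runs as `F/[CH:2]=[CH:7]/[CH:3]=[CH2:4].Fc1cc(F)cc(C[CH:1]=[O:9])c1>>Fc1cc(F)cc(C[C@@H:1]2[CH2:4][CH:3]=[CH:7][C@H:2](F)[O:9]2)c1`. There C4-C1 forms and C2-O9 forms, and the fluorine-bearing carbon ends up bonded to the ring oxygen. The endo ortho path runs as `F/[CH:2]=[CH:7]/[CH:3]=[CH2:4].Fc1cc(F)cc(C[CH:1]=[O:9])c1>>Fc1cc(F)cc(C[C@H:1]2[C@@H:2](F)[CH:7]=[CH:3][CH2:4][O:9]2)c1`. Here C2-C1 forms and C4-O9 forms, and the fluorine-bearing carbon ends up bonded to C1. The exo meta path (`F/[CH:2]=[CH:7]/[CH:3]=[CH2:4].Fc1cc(F)cc(C[CH:1]=[O:9])c1>>Fc1cc(F)cc(C[C@H:1]2[CH2:4][CH:3]=[CH:7][C@H:2](F)[O:9]2)c1`) shares its new bonds with endo meta, and the exo ortho path (`F/[CH:2]=[CH:7]/[CH:3]=[CH2:4].Fc1cc(F)cc(C[CH:1]=[O:9])c1>>Fc1cc(F)cc(C[C@@H:1]2[C@@H:2](F)[CH:7]=[CH:3][CH2:4][O:9]2)c1`) shares its new bonds with endo ortho. Within each pair the two products differ in the configuration at C1.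

On each path C3-C7 rises to a double bond, and C4-C3, C7-C2 and C1-O9 each drop to a single bond. Each product holds a six-membered ring containing O9.

That leaves several things open. How far has each new bond come at its transition state, and is one of the two ahead of its partner? How high is each barrier above the shared starting point? Does the choice between meta and ortho matter to that barrier, and does the choice between endo and exo? And what else differs between the paths, at the atoms and in the products?

To be clear about terms, by bond order is meant the Wiberg bond order in the IAO basis, by charge the IAO charge, at B3LYP-D3(BJ)/def2-SVP.

Geometry comes next, and the reacting atoms form a ring of six atoms at each transition state. The endo meta structure has C4-C1 at 2.02 Å and C2-O9 at 2.08 Å at the transition state of the endo meta path. C4-C1 is further along than C2-O9 at the transition state of the endo meta path, and the transition state of the endo meta path is early. The endo ortho structure has C2-C1 at 2.03 Å and C4-O9 at 2.04 Å at the transition state of the endo ortho path, and the transition state of the endo ortho path is central. The exo meta structure has C4-C1 at 2.05 Å and C2-O9 at 2.06 Å at the transition state of the exo meta path. At the transition state of the exo meta path, C4-C1 is further along than C2-O9, and the transition state of the exo meta path is early. The exo ortho structure has C2-C1 at 2.05 Å and C4-O9 at 2.03 Å at the transition state of the exo ortho path, and the transition state of the exo ortho path is central.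

Geometry gives no height, and the barriers need a stated convention: unless something else is named, barriers are counted from the separated molecules and given in electronic energy, in the gas phase, at ωB97M-V/def2-TZVP//B3LYP-D3(BJ)/def2-SVP. The calculation places the four paths as follows, in rising order of the barrier in electronic energy above the separated molecules at ωB97M-V/def2-TZVP//B3LYP-D3(BJ)/def2-SVP in the gas phase: the endo meta path, 19.8 kcal/mol, and the exo meta path, 20.6 kcal/mol, about the same; the endo ortho path, 23.8 kcal/mol, and the exo ortho path, 24.4 kcal/mol, about the same.

Can a gap inside the meta pair be trusted? The barrier in electronic energy above the separated molecules at ωB97M-V/def2-TZVP//B3LYP-D3(BJ)/def2-SVP in the gas phase of the endo meta path and that of the exo meta path lie 0.8 kcal/mol apart, which counts as about the same. The endo meta path and the exo meta path lie too close to name a winner.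

What of the paths that make different bonds? Between the two endo paths, the barrier in electronic energy above the separated molecules at ωB97M-V/def2-TZVP//B3LYP-D3(BJ)/def2-SVP in the gas phase of the endo meta path lies 4.0 kcal/mol below that of the endo ortho path. Setting endo meta beside exo ortho, the barrier in electronic energy above the separated molecules at ωB97M-V/def2-TZVP//B3LYP-D3(BJ)/def2-SVP in the gas phase of the endo meta path lies 4.6 kcal/mol below that of the exo ortho path.

What differs at the reacting atoms themselves? The carbon bearing fluorine carries a charge of 0.29 e on C2 at the transition state of the endo meta path, set beside a charge of 0.13 e on C2 at the transition state of the endo ortho path. The exo pair shows a charge of 0.30 e on C2 at the transition state of the exo meta path, set beside a charge of 0.14 e on C2 at the transition state of the exo ortho path. The oxygen of the aldehyde carries a charge of -0.48 e on O9 at the transition state of the endo meta path, set beside a charge of -0.45 e on O9 at the transition state of the endo ortho path. In the exo pair it carries a charge of -0.47 e on O9 at the transition state of the exo meta path, set beside a charge of -0.44 e on O9 at the transition state of the exo ortho path.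

Does the charge on O9 go along with the barrier?

Among the four paths, in every pair that differs in both, the lower barrier in electronic energy above the separated molecules at ωB97M-V/def2-TZVP//B3LYP-D3(BJ)/def2-SVP in the gas phase goes with the more negative charge on O9 at the transition state; in one further pair the barrier differs though that charge does not.

Now the reaction energies. Comparing the two sides of each path, the calculation arrives at this sequence, in rising order of the reaction energy in electronic energy between the separate, relaxed molecules of the two sides at ωB97M-V/def2-TZVP//B3LYP-D3(BJ)/def2-SVP in the gas phase: the exo meta path, -38.3 kcal/mol; the endo meta path, -36.3 kcal/mol; the exo ortho path, -30.3 kcal/mol; the endo ortho path, -27.5 kcal/mol.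

Does the reaction energy go along with the barrier here?

Among the four paths, in every pair that differs in both, the lower barrier in electronic energy above the separated molecules at ωB97M-V/def2-TZVP//B3LYP-D3(BJ)/def2-SVP in the gas phase goes with the lower reaction energy between the separate, relaxed molecules of the two sides.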